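Bonds to be made and broken are named here by the atom labels of `[H]/N=[C:5](\[O:3]C)[CH2:6]/[C:7](C)=N\[H]>>N=[C:5]=[CH2:6].[H]/N=[C:7](/C)[O:3]C`. This step is classed by the bonds that change in it: a carbon-oxygen bond forms, a carbon-carbon bond breaks, a carbon-oxygen bond breaks and a carbon-carbon single bond becomes a double bond; the other members are steps that start from one molecule, taken from two public data sets and computed anew, that share this pattern. In the steps of one class the same bonds change and the same ones share an atom; the members have at most 10 non-hydrogen atoms. C7-O3 has to form, while C6-C7 and C5-O3 have to break, in the same step. The reactant `[H]/N=[C:7](/C)[CH2:6]/[C:5](=N/[H])[O:3]C` is a single open chain: the methylene carbon C6 stands between two imine carbons, C5 and C7, and each of these has a double bond to a nitrogen that carries one hydrogen. C5 bears a methoxy group through O3, and C7 bears a methyl group. No atom of the reactant or of either product is drawn with a formal charge. At the saddle point the reacting atoms C5, C6, C7 and O3 form a ring of four atoms. The chain then comes apart into two molecules. In `[H]/N=[C:7](/C)[O:3]C`, the new bond C7-O3 gives C7 the methoxy group, next to its methyl group and its imine nitrogen. In `[CH2:6]=[C:5]=N`, C6-C5 rises to a double bond: C5 now has double bonds to C6 and to its nitrogen, and C6 is a terminal methylene carbon.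
Counted from the minimum at the reactant end of the path: electronic energies, gas phase, geometries from B3LYP-D3(BJ)/def2-SVP throughout. At B3LYP/def2-SVP this step's barrier is 81.8 kcal/mol, at B3LYP-D3(BJ)/def2-SVP 81.9 kcal/mol: a move by +0.1 kcal/mol. For that change the class's median is -0.1 kcal/mol over 343 steps computed alike; eight of ten lie between -0.8 kcal/mol and +0.4 kcal/mol; this step lies inside that span. A small median move, -0.1 kcal/mol: the allowance is what to mind; for a next step of this class computed alike, add the class's median to its barrier at B3LYP/def2-SVP and allow 0.7 kcal/mol either way for the barrier at B3LYP-D3(BJ)/def2-SVP: it held in eight of ten or more of these steps. Left as it stands, this step's 81.8 kcal/mol at B3LYP/def2-SVP lies 0.1 kcal/mol from its barrier at B3LYP-D3(BJ)/def2-SVP; with the median added the sum reads 81.7 kcal/mol and misses by 0.2 kcal/mol: within the allowance; for this one step adding the median widens the miss. This step is itself among the 343 steps counted.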